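A forecaster working from the drawing alone could see atoms, connections and the bonds that change, and could see no energy, no length and no orbital level of the calculation. The reaction as drawn is `C[C:5]([CH:3]=[CH2:7])=[CH2:1].C/[N:8]=[CH:6]/c1ccncc1>>C[C:5]1=[CH:3][CH2:7][N:8](C)[C@@H:6](c2ccncc2)[CH2:1]1`. The step drawn here, read from left to right, is a hetero-Diels-Alder reaction of a diene with a heterodienophile. Partner A is `[CH2:7]=[CH:3][C:5](=[CH2:1])C`, which bears C1, C3, C5 and C7, and partner B is `C/[N:8]=[CH:6]/c1ccncc1`, which bears C6 and N8. In partner A the four carbons form a chain, C1, C5, C3 and C7, with a double bond at each end of it, a methyl group on C5 and a methylene group at each terminus. In partner B the imine carbon C6 carries a hydrogen and a pyridine ring, joined through the ring carbon opposite the ring nitrogen, and the imine nitrogen N8 carries a methyl group. Reading across the arrow, two bonds form, C1-C6 and C7-N8, and a ring of six atoms closes. C6-N8 drops to a single bond, as do C1-C5 and C3-C7, while C5-C3 rises to a double bond. C6 becomes a stereocentre, and the pyridine ring stays on it as a substituent.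

The forecaster reasoned that a neutral imine with only a weakly withdrawing aryl group would be a poor dienophile. It reasoned that the lone pair and the methyl group on nitrogen would make the imine electron rich. With a methyl-bearing diene on the other side, the orbital match should be mediocre. The forecaster concluded that the barrier would be high for a step of this kind. The forecaster argued that the carbon end of the imine would be the electrophilic terminus. It reasoned that the methyl group on C5 would push electron density toward C1. The forecaster inferred that C1-C6 would be the shorter forming bond at the transition state and that C7-N8 would be noticeably longer. The forecaster reasoned that such a barrier would leave the transition state roughly midway along the coordinate. It concluded that the transition state would be central.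

The calculation now takes up these questions one at a time. For the numbers, unless the sentence names something else, read every energy as electronic energy at M06-2X/def2-TZVP on geometries from B3LYP-D3(BJ)/def2-SVP in the gas phase and every barrier as measured from the separated molecules. How high is the climb to the saddle point? A first value is a 17.0 kcal/mol barrier at B3LYP-D3(BJ)/def2-SVP in the gas phase, in electronic energy, above the separated molecules. A second value is a 22.4 kcal/mol barrier at M06-2X/def2-TZVP//B3LYP-D3(BJ)/def2-SVP in the gas phase, in electronic energy, above the separated molecules. The blind forecast of 28.0 kcal/mol for the barrier in electronic energy above the separated molecules at M06-2X/def2-TZVP//B3LYP-D3(BJ)/def2-SVP in the gas phase lies 5.6 kcal/mol over the calculated value. For the step as a whole, the calculation has a -31.8 kcal/mol reaction energy at M06-2X/def2-TZVP//B3LYP-D3(BJ)/def2-SVP in the gas phase, in electronic energy, between the separate, relaxed molecules of the two sides.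

What do the two molecules pay to reach the shape of the saddle point? Here the electronic distortion energy of partner A at B3LYP-D3(BJ)/def2-SVP in the gas phase, 27.2 kcal/mol, is larger than that of partner B, 8.0 kcal/mol. Set against that cost stands an electronic interaction energy of -18.3 kcal/mol between the two distorted partners at the transition state at B3LYP-D3(BJ)/def2-SVP in the gas phase.

The saddle point is the endo one, and its reacting atoms form a ring of six atoms. It carries a single imaginary frequency of 531i cm-1. How far apart are the atoms of the new bonds there? The optimised structure has C1-C6 at 2.36 Å at the transition state. The forecast of 2.15 Å for C1-C6 is 0.21 Å shorter than the calculated value. The carbon-nitrogen contact stands with C7-N8 at 1.92 Å. The forecast of 2.40 Å for C7-N8 is 0.48 Å longer than the calculated value. The finished ring has C1-C6 at 1.55 Å at the product end of the path and C7-N8 at 1.46 Å.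

Which frontier orbitals face each other across that contact? Between the two possible pairings, the gap from the HOMO of partner B to the LUMO of partner A at B3LYP-D3(BJ)/def2-SVP, 6.3 eV, is larger than the gap from the HOMO of partner A to the LUMO of partner B at B3LYP-D3(BJ)/def2-SVP, 4.6 eV. For the electrons themselves, the bond orders are of Wiberg's kind, in the IAO basis and the charges are IAO charges, at B3LYP-D3(BJ)/def2-SVP. Across the two molecules, partner A has given up 0.05 e of charge at the transition state, and partner B has taken up 0.05 e of charge at the transition state.

How far have the bonds come at the saddle point? Along the carbon chain of the diene the structure has a bond order of 1.47 for C1-C5 at the transition state, a bond order of 1.38 for C5-C3 and a bond order of 1.38 for C3-C7. The imine bond stands with a bond order of 1.46 for C6-N8. For the two new bonds, the bond order of C7-N8 at the transition state, 0.52, is larger than that of C1-C6, 0.30. In terms of progress, C1-C6 has covered 30% of the way to its product bond order at the transition state, and C7-N8 has covered 51% of the way to its product bond order. At the transition state, C1-C6 is less advanced than C7-N8. The motion over the saddle point tells the same two bonds apart: of the stretching of the two forming bonds in the imaginary mode, C7-N8 makes up 73%. The calculation assigns a synchronicity of 0.74 at the transition state. Along the path the bonds change in one stage. The two forming bonds have made 41% of their change in bond order on average at the transition state. The blind forecast that the transition state would be central holds: the saddle point is central.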